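Look at the sulfur atoms in `C1CC1[S-:4].C[S:8][S:3]C1CCCC1>>C1CCC([S:3][S:4]C2CC2)C1.C[S-:8]`. On the left, S4 bears the negative charge and sits on a ring carbon. In the disulfide, S3 also sits on a ring carbon, and S8 carries a methyl group. One ring has three carbons and belongs to the anion; the other has five and belongs to the disulfide. What changes? S4-S3 forms and S3-S8 breaks. S3 keeps its ring carbon and exchanges one sulfur neighbour for another. The negative charge ends on S8, in the product `C[S-]`, and the new disulfide `C1CCC(SSC2CC2)C1` holds both rings.

The step drawn here, read from left to right, is a thiol-disulfide exchange, in which a thiolate attacks one sulfur of a disulfide and the other sulfur leaves as a thiolate. This calculation treats one thiolate anion and one disulfide in a continuum model of the solvent, with no explicit solvent molecule and with no thiol or added base.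

What do you want to know about this step? How high is its barrier? From which point do you count it? How far does the number move when you change the method and leave the structures alone? And where does the path end, relative to where it began?

Before any energy, fix the terms: unless the sentence names something else, read every energy as electronic energy at ωB97M-V/def2-TZVP on geometries from B3LYP-D3(BJ)/ma-def2-SVP (with p functions on hydrogen) in a conductor-like polarizable continuum model of water and every barrier as measured from the separated molecules; the geometries were optimised in that medium too. With those terms, the saddle point carries a barrier that comes to 11.8 kcal/mol in electronic energy above the separated molecules at ωB97M-V/def2-TZVP//B3LYP-D3(BJ)/ma-def2-SVP (with p functions on hydrogen) in a conductor-like polarizable continuum model of water.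

Can you quote this saddle point with another number? Look at the reactant end of the path. The two partners form a complex there, and that minimum is a starting point of its own. Take it as your zero, and the same saddle point carries a barrier that comes to 15.8 kcal/mol in electronic energy above the complex of the two partners at ωB97M-V/def2-TZVP//B3LYP-D3(BJ)/ma-def2-SVP (with p functions on hydrogen) in a conductor-like polarizable continuum model of water. How far apart do the two zeros lie for the method behind the geometries? Counted from the complex of the two partners the barrier in electronic energy at B3LYP-D3(BJ)/ma-def2-SVP (with p functions on hydrogen) in a conductor-like polarizable continuum model of water is 4.1 kcal/mol higher than counted from the separated molecules. One caution: in a basis of this size each partner borrows the other's basis functions once the two are close, which lowers the complex and the transition state by a few kcal/mol against the separated molecules (basis-set superposition).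

Now turn from the zero to the method. You keep every structure as it stands, saddle point and minima alike, and you recompute the energies alone. Keeping the structures of the saddle point and of the minima on both sides as B3LYP-D3(BJ)/ma-def2-SVP (with p functions on hydrogen) gave them, the barrier in electronic energy above the separated molecules in a conductor-like polarizable continuum model of water is 3.7 kcal/mol at B3LYP-D3(BJ)/ma-def2-SVP (with p functions on hydrogen), 10.9 kcal/mol at M06-2X/def2-TZVP, 7.2 kcal/mol at PBE0-D3(BJ)/def2-TZVP and 11.8 kcal/mol at ωB97M-V/def2-TZVP.

Last, where does the step lead? You compare the two ends of the path, and you do it with two methods. The path ends with a 3.0 kcal/mol reaction energy in electronic energy between the minima at the two ends of the path at B3LYP-D3(BJ)/ma-def2-SVP (with p functions on hydrogen) in a conductor-like polarizable continuum model of water. The step has a 3.4 kcal/mol reaction energy in electronic energy between the minima at the two ends of the path at ωB97M-V/def2-TZVP//B3LYP-D3(BJ)/ma-def2-SVP (with p functions on hydrogen) in a conductor-like polarizable continuum model of water.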